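Which bonds change in the step `[H]/N=[C:1](\[CH:3]=[CH2:9])[CH:7](ON)[CH3:8]>>N=[C:1]=[CH:3][CH3:9].NO[CH:7]=[CH2:8]`, between which named atoms, and what sits at those atoms? The bonds change in a ring of six reacting atoms at the saddle point, running C1, C3, C9, H8, C8, C7 and back to C1. The steps classed with this one are steps that start from one molecule, taken from two public data sets and computed anew; they share one pattern of bonds with it: a carbon-hydrogen bond forms, a carbon-carbon bond breaks, a carbon-hydrogen bond breaks, two carbon-carbon single bonds become double bonds and a carbon-carbon double bond becomes a single bond. The sorting looks at the changing bonds and at which of them share an atom, at nothing beyond in the molecule; the members hold up to 10 non-hydrogen atoms. The reactant `[H]/N=[C:1](\[CH:3]=[CH2:9])[CH:7]([CH3:8])ON` is an open chain built on C1, which bears no hydrogen and carries a doubly bonded nitrogen with one hydrogen on it. C1 is also joined to C3, and C3, with one hydrogen, is doubly bonded to the methylene end C9. The third neighbour of C1 is C7, which bears one hydrogen, an oxygen carrying an amino group, and the methyl carbon C8, whose hydrogens include H8. C8-H8 breaks and C9-H8 forms. C1-C7 breaks, and this splits the molecule into two fragments. C7-C8 rises to a double bond, C3-C1 rises to a double bond, and C3-C9 drops to a single bond. In `[CH3:9][CH:3]=[C:1]=N`, C1 now bears two double bonds, one to nitrogen and one to C3, and C9 is a methyl carbon holding the former H8. In `[CH2:8]=[CH:7]ON`, C7 bears the oxygen and one hydrogen, and C8 is a methylene end. In this class one molecule passes through the saddle point; its barriers here are measured from the minimum at the reactant end of the path, at B3LYP-D3(BJ)/def2-SVP, gas phase, on that level's own geometries and harmonic frequencies. A barrier with zero-point energy is the electronic barrier plus the change in the energy that vibrations retain at absolute zero. This step's barrier: 64.3 kcal/mol in electronic energy, 59.1 kcal/mol with zero-point energy; the correction is -5.2 kcal/mol. 41 steps of the class are counted: their median correction is -4.3 kcal/mol, and four of five run from -5.2 kcal/mol to -3.6 kcal/mol; this step's correction lies at the lower end of that range. To estimate a further step of this class, take 4.3 kcal/mol off its electronic barrier and expect to be within 0.9 kcal/mol, as for at least four in five counted steps. Checked on this step itself: 60.0 kcal/mol from the rule, 59.1 kcal/mol from the calculation, a distance of 0.9 kcal/mol, inside the margin.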